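`O=[c:4]1[o:9][n:1][c:6](-[c:3]2ccc(-c3ccccc3)nc2)[o:8]1>>O=[C:4]=[O:9].c1ccc(-c2cc[c:3]([N:1]=[C:6]=[O:8])cn2)cc1`

`CC(=O)N(C)c1cc[c:3](-[c:6]2[n:1][o:9][c:4](=O)[o:8]2)cn1>>CC(=O)N(C)c1cc[c:3]([N:1]=[C:6]=[O:8])cn1.O=[C:4]=[O:9]`

The two reactions shown share their class: either one, taken from left to right as drawn, is a loss of carbon dioxide from a dioxazolone to an isocyanate (the Lossen type).

The phenyl member and the acetyl(methyl)amino member share one reacting unit: a five-membered ring of C4, O9, N1, C6 and O8, with a carbonyl oxygen on C4, joined through C6 to C3 of a pyridine ring. In each reaction the left-hand side is that single molecule. The right-hand side holds two molecules: carbon dioxide, made up of C4, its carbonyl oxygen and O9, and a pyridine that carries N1, C6 and O8 on C3 as an isocyanate. The new bond between atoms is C3-N1. C3-C6 breaks, N1-O9 breaks and C4-O8 breaks. C6-O8 rises to a double bond, and O9-C4 rises to a double bond.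

The one group that is changed stands on the pyridine carbon opposite C3, next to the ring nitrogen. In the phenyl member it is a phenyl ring. In the acetyl(methyl)amino member it is an amide nitrogen carrying a methyl and an acetyl group, bonded to the pyridine through that nitrogen. It holds this place on both sides of each reaction, on no atom whose bonds change and next to none. Going round the pyridine from its carbon to C3, one way passes two ring carbons, the other way the ring nitrogen and one ring carbon.

For both members the reaction energy is taken between the separate, relaxed molecules of the two sides, right-hand side less left-hand side; the reaction energies compared are electronic ones, for the gas phase; a difference of 1.0 kcal/mol or less is too close to call; above that, the lower reaction energy is the more negative or less positive one; the structures of reactants and products were optimised once, at B3LYP-D3(BJ)/def2-SVP, and both levels use them.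

For the reaction energy at M06-2X/def2-TZVP the calculation returns -39.7 kcal/mol for the phenyl member and -37.9 kcal/mol for the acetyl(methyl)amino member; the phenyl member's reaction energy is the lower of the two, by 1.8 kcal/mol.

The reaction energies at ωB97M-V/def2-TZVP are -38.1 kcal/mol (the phenyl member) and -36.4 kcal/mol (the acetyl(methyl)amino member): a difference of 1.7 kcal/mol, and the phenyl member lies lower.

The acetyl(methyl)amino member's reaction energy less the phenyl member's equals the energy of an exchange on paper, in which the acetyl(methyl)amino member's reaction runs forwards and the phenyl member's backwards.

The step from M06-2X/def2-TZVP to ωB97M-V/def2-TZVP changes the reaction energy of the phenyl member by +1.6 kcal/mol and that of the acetyl(methyl)amino member by +1.5 kcal/mol; the difference between the two changes by 0.1 kcal/mol, from +1.8 kcal/mol to +1.7 kcal/mol.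

From 190 reactions of this class 269 pairs were formed and counted: 0.1 kcal/mol is the median size of a difference's change, 1.6 kcal/mol that of a reaction energy's shift; in eight pairs out of ten the change is 0.3 kcal/mol or less; for the 112 pairs that can be ranked at M06-2X/def2-TZVP, the ranking at ωB97M-V/def2-TZVP is the same in 106, reversed in none and too close to call in 6; this pair was itself counted.

Looking ahead to the next pair of this class, take the difference at ωB97M-V/def2-TZVP to be its value at M06-2X/def2-TZVP: within 0.3 kcal/mol of that value eight times out of ten; in 106 of the 112 ranked pairs the lower member stays the same; for a single reaction energy the median shift is 1.6 kcal/mol, two times the difference's 0.1 kcal/mol or more; whether either level is right in itself, these counts do not say.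

The rule, applied to this pair, misses by 0.1 kcal/mol, within the 0.3 kcal/mol allowed; and the phenyl member keeps the lower reaction energy from M06-2X/def2-TZVP to ωB97M-V/def2-TZVP.

How often such an estimate holds was counted on some computed cases of the class; for further cases it may hold less often.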